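`C[C:7]#[N+:8][CH2-:1].C/[CH:6]=[CH:4]/C1CCC1`

Let me start with the atoms. C7 carries a methyl group and shares a triple bond with N8. N8 bears the formal positive charge and is bonded to C1, a methylene end with the formal negative charge. On the alkene, C6 carries a methyl group and C4 carries a cyclobutyl group. The reaction as drawn: `C[C:7]#[N+:8][CH2-:1].C/[CH:6]=[CH:4]/C1CCC1>>C[C:7]1=[N:8][CH2:1][C@@H:6](C)[C@@H:4]1C1CCC1`.

Now I read off the bonds. C7-C4 forms. C1-C6 forms. C4-C6 drops to a single bond. The product has a five-membered ring of C7, N8, C1, C6 and C4, with a double bond between C7 and N8 as drawn. As drawn, from left to right, this step is a 1,3-dipolar cycloaddition of a nitrile ylide to an alkene.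

I fix the structures next. The saddle point and the minima on both sides were optimised at B3LYP-D3(BJ)/def2-SVP, and every other level is a single point on those geometries. Three questions stay open. How high is the barrier at the geometry's own level? What does each other level give? How far does each value lie from the geometry's own?

Unless the sentence names something else, read every energy as electronic energy at B3LYP-D3(BJ)/def2-SVP in the gas phase and every barrier as measured from the separated molecules. The calculation gives a 5.5 kcal/mol barrier at B3LYP-D3(BJ)/def2-SVP in the gas phase, in electronic energy, above the separated molecules.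

I take the other levels one basis set after another. Two of them share a basis set. One of them carries a 4.3 kcal/mol barrier at B3LYP-D3(BJ)/6-31G(d)//B3LYP-D3(BJ)/def2-SVP in the gas phase, in electronic energy, above the separated molecules. The other carries a 5.9 kcal/mol barrier at M06-2X/6-31G(d)//B3LYP-D3(BJ)/def2-SVP in the gas phase, in electronic energy, above the separated molecules. Then I return to the geometry's own basis set with another functional, which brings a 7.3 kcal/mol barrier at ωB97X-D/def2-SVP//B3LYP-D3(BJ)/def2-SVP in the gas phase, in electronic energy, above the separated molecules. Two levels remain, and they also share a basis set. One has a 6.3 kcal/mol barrier at PBE0-D3(BJ)/def2-TZVP//B3LYP-D3(BJ)/def2-SVP in the gas phase, in electronic energy, above the separated molecules. The other has an 8.4 kcal/mol barrier at ωB97M-V/def2-TZVP//B3LYP-D3(BJ)/def2-SVP in the gas phase, in electronic energy, above the separated molecules.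

Now the other end of the step. What is the energy change from the two molecules to the ring? Computed at the geometry's own level, the step has a reaction energy of -70.2 kcal/mol at B3LYP-D3(BJ)/def2-SVP in the gas phase, in electronic energy, between the separate, relaxed molecules of the two sides. In the order I used above come a reaction energy of -73.6 kcal/mol at B3LYP-D3(BJ)/6-31G(d)//B3LYP-D3(BJ)/def2-SVP in the gas phase, in electronic energy, between the separate, relaxed molecules of the two sides and a reaction energy of -80.7 kcal/mol at M06-2X/6-31G(d)//B3LYP-D3(BJ)/def2-SVP in the gas phase, in electronic energy, between the separate, relaxed molecules of the two sides. Next stands a reaction energy of -80.2 kcal/mol at ωB97X-D/def2-SVP//B3LYP-D3(BJ)/def2-SVP in the gas phase, in electronic energy, between the separate, relaxed molecules of the two sides. The final two are a reaction energy of -76.8 kcal/mol at PBE0-D3(BJ)/def2-TZVP//B3LYP-D3(BJ)/def2-SVP in the gas phase, in electronic energy, between the separate, relaxed molecules of the two sides and a reaction energy of -77.4 kcal/mol at ωB97M-V/def2-TZVP//B3LYP-D3(BJ)/def2-SVP in the gas phase, in electronic energy, between the separate, relaxed molecules of the two sides.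

Now the shifts in the barrier against the geometry's own level, in the order I kept. I begin with the two levels on one basis set. From B3LYP-D3(BJ)/def2-SVP to B3LYP-D3(BJ)/6-31G(d)//B3LYP-D3(BJ)/def2-SVP the barrier, counted from the separated molecules, falls by 1.2 kcal/mol; both barriers are in electronic energy in the gas phase. From B3LYP-D3(BJ)/def2-SVP to M06-2X/6-31G(d)//B3LYP-D3(BJ)/def2-SVP the barrier, counted from the separated molecules, moves by 0.4 kcal/mol: the two values count as about the same; both barriers are in electronic energy in the gas phase. Next is the level on the geometry's own basis set. From B3LYP-D3(BJ)/def2-SVP to ωB97X-D/def2-SVP//B3LYP-D3(BJ)/def2-SVP the barrier, counted from the separated molecules, rises by 1.8 kcal/mol; both barriers are in electronic energy in the gas phase. That leaves the final two. From B3LYP-D3(BJ)/def2-SVP to PBE0-D3(BJ)/def2-TZVP//B3LYP-D3(BJ)/def2-SVP the barrier, counted from the separated molecules, moves by 0.8 kcal/mol: the two values count as about the same; both barriers are in electronic energy in the gas phase. From B3LYP-D3(BJ)/def2-SVP to ωB97M-V/def2-TZVP//B3LYP-D3(BJ)/def2-SVP the barrier, counted from the separated molecules, rises by 2.9 kcal/mol; both barriers are in electronic energy in the gas phase.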